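I read the drawing before anything else. `COC[S-:7]` carries its negative charge on S7, and S7 sits on a methylene carbon that also bears a methoxy group. `Cc1ccc([S:2][S:8]C)cc1` holds the sulfur-sulfur link S8-S2. A methyl group sits on S8. A benzene ring sits on S2, and that ring bears a methyl group para to S2. Now the right-hand side: `COC[S:7][S:8]C` and `Cc1ccc([S-:2])cc1`. The negative charge stands on S2 there, and S8 has S7 as its new neighbour. So S7-S8 forms and S8-S2 breaks in the same step. The methoxy group, the methyl groups and the ring stay as drawn.

The step drawn here, read from left to right, is a thiol-disulfide exchange, in which a thiolate attacks one sulfur of a disulfide and the other sulfur leaves as a thiolate. This calculation treats one thiolate anion and one disulfide in a continuum model of the solvent, with no explicit solvent molecule and with no thiol or added base.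

I have one saddle point to deal with, and I put my questions down now. How high is it? What does the number become when I change the kind of energy? What does it become at other levels on the same geometries? What does the continuum do to it? Where does the step end? I take them in that order.

Here the level is ωB97M-V/def2-TZVP//B3LYP-D3(BJ)/ma-def2-SVP (with p functions on hydrogen) in a conductor-like polarizable continuum model of water, energies are told in electronic energy and a barrier is measured from the complex of the two partners, save where something else is named; the geometries were optimised in that medium too.

I begin with the bare electronic energy. The step faces a 10.8 kcal/mol barrier in electronic energy above the complex of the two partners at ωB97M-V/def2-TZVP//B3LYP-D3(BJ)/ma-def2-SVP (with p functions on hydrogen) in a conductor-like polarizable continuum model of water. Now the vibrations enter through their zero-point term, and I write down a 10.4 kcal/mol barrier in electronic energy with zero-point energy above the complex of the two partners at ωB97M-V/def2-TZVP//B3LYP-D3(BJ)/ma-def2-SVP (with p functions on hydrogen) in a conductor-like polarizable continuum model of water. Next I want the heat taken up at constant pressure on the way to the saddle point, with thermal motion included. For this saddle point I note a 10.0 kcal/mol barrier in enthalpy above the complex of the two partners at ωB97M-V/def2-TZVP//B3LYP-D3(BJ)/ma-def2-SVP (with p functions on hydrogen) in a conductor-like polarizable continuum model of water. Free energy is next, and I start with harmonic modes: the step carries an 11.5 kcal/mol barrier in free energy (harmonic, 1 atm) above the complex of the two partners at ωB97M-V/def2-TZVP//B3LYP-D3(BJ)/ma-def2-SVP (with p functions on hydrogen) in a conductor-like polarizable continuum model of water. Then I change the treatment of the low modes, and the step carries an 11.0 kcal/mol barrier in free energy (low modes after Grimme, 1 atm) above the complex of the two partners at ωB97M-V/def2-TZVP//B3LYP-D3(BJ)/ma-def2-SVP (with p functions on hydrogen) in a conductor-like polarizable continuum model of water. The standard state comes last. With harmonic modes the step has an 11.5 kcal/mol barrier in free energy (harmonic, 1 M) above the complex of the two partners at ωB97M-V/def2-TZVP//B3LYP-D3(BJ)/ma-def2-SVP (with p functions on hydrogen) in a conductor-like polarizable continuum model of water. With the low modes treated the other way, it has an 11.0 kcal/mol barrier in free energy (low modes after Grimme, 1 M) above the complex of the two partners at ωB97M-V/def2-TZVP//B3LYP-D3(BJ)/ma-def2-SVP (with p functions on hydrogen) in a conductor-like polarizable continuum model of water.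

Now I keep the geometries and change the level. The barrier in electronic energy above the complex of the two partners in a conductor-like polarizable continuum model of water, always with the saddle point and the minima on both sides as optimised at B3LYP-D3(BJ)/ma-def2-SVP (with p functions on hydrogen), comes to 3.2 kcal/mol at B3LYP-D3(BJ)/ma-def2-SVP (with p functions on hydrogen), 4.8 kcal/mol at B3LYP-D3(BJ)/def2-TZVP, 9.1 kcal/mol at M06-2X/def2-TZVP, 5.8 kcal/mol at PBE0-D3(BJ)/def2-TZVP and 10.8 kcal/mol at ωB97M-V/def2-TZVP.

I move on to the medium and keep the geometries again. I set each continuum against its absence, one at a time. Going from the gas phase to a conductor-like polarizable continuum model of dichloromethane at B3LYP-D3(BJ)/ma-def2-SVP (with p functions on hydrogen), both on the geometries optimised in a conductor-like polarizable continuum model of water, in electronic energy, raises the barrier, counted from the complex of the two partners, by 14.3 kcal/mol. Then, going from the gas phase to a conductor-like polarizable continuum model of acetonitrile at B3LYP-D3(BJ)/ma-def2-SVP (with p functions on hydrogen), both on the geometries optimised in a conductor-like polarizable continuum model of water, in electronic energy, raises the barrier, counted from the complex of the two partners, by 15.9 kcal/mol. Finally, going from the gas phase to a conductor-like polarizable continuum model of water at B3LYP-D3(BJ)/ma-def2-SVP (with p functions on hydrogen), both on the geometries optimised in a conductor-like polarizable continuum model of water, in electronic energy, raises the barrier, counted from the complex of the two partners, by 16.2 kcal/mol.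

One question remains: where does the step end? The step ends with a -5.2 kcal/mol reaction energy in electronic energy between the minima at the two ends of the path at B3LYP-D3(BJ)/ma-def2-SVP (with p functions on hydrogen) in a conductor-like polarizable continuum model of water. The calculation also has a -6.1 kcal/mol reaction energy in electronic energy between the minima at the two ends of the path at ωB97M-V/def2-TZVP//B3LYP-D3(BJ)/ma-def2-SVP (with p functions on hydrogen) in a conductor-like polarizable continuum model of water.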